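At the reactant end of the path, before any bond has started to change, the molecule is an open-chain diene with a methyl group at one end of its five-carbon chain and a methylene group at the other. The step as drawn is `COC[C:2](=[CH2:9])/[CH:8]=[CH:4]\[CH3:6]>>COC/[C:2]([CH3:9])=[CH:8]/[CH:4]=[CH2:6]`. The step drawn here, read from left to right, is a [1,5]-sigmatropic hydrogen shift.

The five reacting carbons of the reactant form one chain, read from C9 through C2, C8 and C4 to C6. C9 is the terminal methylene carbon, doubly bonded to C2. C2 carries no hydrogen: its three neighbours are C9, C8 and the methylene carbon of a methoxymethyl group. C8 and C4 carry one hydrogen each and share the other double bond of the diene, and C2 and C6 stand cis across that bond. The single bond C2-C8 joins the two double bonds, so the diene is conjugated. C6 is the methyl carbon, and H6 is one of its three hydrogens.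

The product is an isomer of the reactant and again an open-chain conjugated diene, with the roles of the two chain ends exchanged. C6 is now the terminal methylene carbon, doubly bonded to C4, and C9 is now a methyl carbon that holds the former H6. C2 still bears the methoxymethyl group, and across its new double bond to C8 the methylene carbon of that group and C4 stand trans.

Between these two structures, one bond forms and one breaks. H6-C9 forms. H6-C6 breaks. H6 thus passes from one end of the chain to the other. Along the chain, C6-C4 rises to a double bond. C8-C2 also rises to a double bond. C4-C8 drops to a single bond. C2-C9 drops to a single bond as well.

The methoxymethyl group on C2 is the one substituent on the reacting carbons, and it sits on the second carbon of the chain, counted from C9. Its oxygen lies one carbon away from C2. C9, C8, C4 and C6 bear hydrogens alone beside their neighbours in the chain.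

Energies are electronic, at B3LYP-D3(BJ)/def2-SVP in the gas phase, counted from the minimum at the reactant end of the path; how far a bond has come means the share made of its change in Wiberg bond order between the path's two ends. This step's barrier is 32.3 kcal/mol and its reaction energy -0.9 kcal/mol. The saddle point has H6-C9 at 1.44 Å (bond order 0.46) and H6-C6 at 1.43 Å (bond order 0.47). On the mean the two forming and breaking bonds have come 49% of their way at the saddle point; the 508 steps of its class computed alike show a median of 49%, eight of ten between 47% and 51%: this step lies inside that span. Halved at the median of their reaction energies, -3.4 kcal/mol, these steps show a median of 49% at the saddle points of the half with the lower reaction energies and of 50% in the other half: within a point of each other: in this class the two halves do not part; this step is of the half with the higher reaction energies. Three classes, computed alike and ordered by their median reaction energies, each with that median and, behind it, the median of how far the bonds have come at its saddle points: 45 steps of the kind an addition of a singlet carbene to an alkyne (a cyclopropene forms): -66.8 kcal/mol, 26%; 415 steps of the kind a 1,3-dipolar cycloaddition of a nitrone to an alkene: -20.9 kcal/mol, 39%; this step's own class, 508 steps: -3.4 kcal/mol, 49%. A next step of this step's class has 2 points to allow for around the class's median: eight of ten or more of its steps keep within that.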